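Student: People quote "the barrier" of a step, but which number is that?

Tutor: Let's take one step and read it from its structures: `[CH:8]#[N+:9][CH2-:6].c1cncc([C:3]#[CH:2])c1>>c1cncc([C:3]2=[CH:2][CH2:6][N:9]=[CH:8]2)c1`. On the left stands `[CH:8]#[N+:9][CH2-:6]`. Its nitrogen, N9, carries the formal plus charge and has a neighbour on each side: C8, which bears one hydrogen and is joined to N9 by a triple bond, and C6, a methylene end with the formal minus charge. Beside it stands `[CH:2]#[C:3]c1cccnc1`, a terminal alkyne. C3 carries the pyridine ring, and C2 carries one hydrogen. Two bonds form, C8-C3 and C6-C2. The product holds a new five-membered ring, with the pyridine ring still attached.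

As drawn, from left to right, this step is a 1,3-dipolar cycloaddition of a nitrile ylide to an alkyne.

So what do we want to know? How high is the saddle point on the way to that ring? And what happens to its height when we change the kind of energy we read off? The structure at the saddle point stays the same throughout; what changes is the quantity attached to it.

We need a starting convention: what follows is electronic energy at ωB97M-V/def2-TZVP on geometries from B3LYP-D3(BJ)/def2-SVP in the gas phase, with each barrier counted from the separated molecules, wherever nothing else is named. On that footing, the step has a barrier that comes to 9.0 kcal/mol in electronic energy above the separated molecules at ωB97M-V/def2-TZVP//B3LYP-D3(BJ)/def2-SVP in the gas phase.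

Now go one kind of energy at a time. Zero-point energy is the vibrational energy that a molecule keeps even in its lowest vibrational state. With that term included, the step has a barrier that comes to 9.8 kcal/mol in electronic energy with zero-point energy above the separated molecules at ωB97M-V/def2-TZVP//B3LYP-D3(BJ)/def2-SVP in the gas phase. Turning to enthalpy, we find a barrier that comes to 9.5 kcal/mol in enthalpy above the separated molecules at ωB97M-V/def2-TZVP//B3LYP-D3(BJ)/def2-SVP in the gas phase. Harmonic free energy comes next, and there the step has a barrier that comes to 20.4 kcal/mol in free energy (harmonic, 1 atm) above the separated molecules at ωB97M-V/def2-TZVP//B3LYP-D3(BJ)/def2-SVP in the gas phase. Treating the low modes differently brings us to a barrier that comes to 21.5 kcal/mol in free energy (low modes after Grimme, 1 atm) above the separated molecules at ωB97M-V/def2-TZVP//B3LYP-D3(BJ)/def2-SVP in the gas phase.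

The standard state is the remaining choice. Harmonic free energy in this new state gives a barrier that comes to 18.5 kcal/mol in free energy (harmonic, 1 M) above the separated molecules at ωB97M-V/def2-TZVP//B3LYP-D3(BJ)/def2-SVP in the gas phase. The low-mode treatment in the same state gives a barrier that comes to 19.6 kcal/mol in free energy (low modes after Grimme, 1 M) above the separated molecules at ωB97M-V/def2-TZVP//B3LYP-D3(BJ)/def2-SVP in the gas phase. The gap between two kinds of energy can also be quoted as a shift. At B3LYP-D3(BJ)/def2-SVP in the gas phase, free energy (harmonic, 1 M) in place of electronic energy raises the barrier, counted from the separated molecules, by 9.5 kcal/mol.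

Finally, look at where the step leads. The step has a -90.6 kcal/mol reaction energy in electronic energy between the minima at the two ends of the path at ωB97M-V/def2-TZVP//B3LYP-D3(BJ)/def2-SVP in the gas phase. The step shows a -86.3 kcal/mol reaction energy in electronic energy between the minima at the two ends of the path at B3LYP-D3(BJ)/def2-SVP in the gas phase.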